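At the reactant end of the path, before any bond has started to change, stands an open-chain triene, and the reaction as drawn is `Clc1cccc([C:4](/[CH:1]=[CH:8]\[CH:2]=[CH2:3])=[CH2:5])c1>>Clc1cccc([C:4]2=[CH:1][CH:8]=[CH:2][CH2:3][CH2:5]2)c1`. As drawn, from left to right, this step is a 6 pi electrocyclic ring closure.

Read along its chain, the triene `[CH2:3]=[CH:2]/[CH:8]=[CH:1]\[C:4](=[CH2:5])c1cccc(Cl)c1` runs C5, C4, C1, C8, C2, C3. Its three double bonds are C4-C5, C8-C1 and C3-C2, and the two single bonds that link them are C1-C4 and C2-C8. C5 and C3 are the two ends of the chain, each a methylene end with two hydrogens, each tied by a double bond to its one carbon neighbour. The central double bond, C8-C1, is drawn cis: C4 on C1 and C2 on C8 stand on the same side of it. C1, C8 and C2 each carry one hydrogen and no other group.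

C4 carries the one substituent of the chain, a phenyl ring with a chlorine atom meta to the point of attachment, and C4 has no hydrogen. This aryl group therefore stands directly on a reacting atom, and that atom is the neighbour of the methylene end C5. The other methylene end, C3, has no substituent on it or on its neighbour C2. The chlorine lies on the aryl ring, outside the six carbons whose bonds change.

In the product `Clc1cccc([C:4]2=[CH:1][CH:8]=[CH:2][CH2:3][CH2:5]2)c1` the same six carbons make up a ring, in the order C4, C1, C8, C2, C3, C5. One new bond appears: C3-C5 forms between the two methylene ends, and it closes the ring. No bond breaks outright, and no hydrogen changes its carbon. The other five bonds of the chain change their order as drawn. C3-C2 drops to a single bond, C8-C1 drops to a single bond, and C4-C5 drops to a single bond. C2-C8 rises to a double bond, and C1-C4 rises to a double bond. The ring of the product thus holds two double bonds, linked through C8-C1, and two neighbouring methylene groups, C3 and C5. The aryl group stands on C4 in both structures.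

Counted from the minimum at the reactant end of the path, the energies are electronic, at B3LYP-D3(BJ)/def2-SVP in the gas phase; how far a bond has come is measured by the share made of its change in Wiberg bond order from end to end of the path. The barrier comes to 18.6 kcal/mol, the reaction energy to -27.1 kcal/mol. At the saddle point C3-C5 measures 2.27 Å (bond order 0.42). 41%: so far the forming bond has come at the saddle point; over 174 steps of the class, computed alike, the median is 40%, and the middle eight tenths run from 37% to 41%: this step lies at the upper edge of that span, within a point of its end. Cut in two at their median reaction energy, -22.7 kcal/mol, these steps part so: the more downhill half has its saddle points at a median of 41%, the other half at 39%: 2 points apart, the more downhill half the further along, but step by step the tie is weak (a correlation of -0.45 between reaction energy and progress; short of -0.50): in this class the two halves do not part clearly; this step is of the more downhill half. The 87 classes computed alike, cut in three by their median reaction energies: in the most downhill third (-107.9 kcal/mol to -31.5 kcal/mol) the classes' saddle points lie at a median of 27%, in the middle third at 39%, in the third at the uphill end (-9.5 kcal/mol to +39.7 kcal/mol) at 51%; this step's class, at -22.7 kcal/mol, is of the middle third; for related steps textbooks know this direction, the more downhill the earlier the saddle point, as the Hammond postulate; inside this step's own class, as said, the halves do not show it. Eight of ten or more of the steps of this step's class keep within 3 points of its median; allow for as much on a next step of the class.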